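Two bonds have to be made in `C[C:2](=[CH2:4])[C:3](F)=[CH2:1].C1COC(C[CH:5]=[O:6])O1>>C[C:2]1=[C:3](F)[CH2:1][O:6][C@H:5](CC2OCCO2)[CH2:4]1`, C4-C5 and C1-O6, and no bond has to be broken outright. The step drawn here, read from left to right, is a hetero-Diels-Alder reaction of a diene with a heterodienophile.

The diene `[CH2:4]=[C:2](C)[C:3](=[CH2:1])F` has its double bonds between C1 and C3 and between C2 and C4, with fluorine on C3 and a methyl group on C2. Its two methylene ends, C1 and C4, are the atoms that take up the new bonds. The heterodienophile `[O:6]=[CH:5]CC1OCCO1` offers the aldehyde carbon C5 and its oxygen O6, and a methylene group links C5 to a five-membered ring with two oxygens. In the product `C[C:2]1=[C:3](F)[CH2:1][O:6][C@H:5](CC2OCCO2)[CH2:4]1`, C2-C3 rises to a double bond, while C4-C2, C3-C1 and C5-O6 each drop to a single bond. The new ring of the product has six atoms: C1, C3, C2, C4, C5 and O6.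

The saddle point and the minima on both sides were optimised at B3LYP-D3(BJ)/def2-SVP. At the saddle point the reacting atoms form a ring of six atoms, and its shape is endo. Every other level named here is a single point on those geometries. How high is the barrier on these structures? How far does the number differ from one level to the next? And what does each level give for the reaction energy?

Unless the sentence names something else, read every energy as electronic energy at B3LYP-D3(BJ)/def2-SVP in the gas phase and every barrier as measured from the separated molecules.

Take the shifts one level at a time. The first single point changes the basis set alone. In the calculation, from B3LYP-D3(BJ)/def2-SVP to B3LYP-D3(BJ)/6-31G(d)//B3LYP-D3(BJ)/def2-SVP the barrier, counted from the separated molecules, moves by 0.4 kcal/mol: the two values count as about the same; both barriers are in electronic energy in the gas phase. The two remaining levels change both the functional and the basis set. For the first of these, from B3LYP-D3(BJ)/def2-SVP to ωB97X-D/6-311+G(d,p)//B3LYP-D3(BJ)/def2-SVP the barrier, counted from the separated molecules, rises by 5.9 kcal/mol; both barriers are in electronic energy in the gas phase. For the second, from B3LYP-D3(BJ)/def2-SVP to ωB97X-D/def2-TZVP//B3LYP-D3(BJ)/def2-SVP the barrier, counted from the separated molecules, rises by 7.7 kcal/mol; both barriers are in electronic energy in the gas phase.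

Now the barriers themselves, in the same order, beginning at the geometry's own level. The saddle point lies at a barrier of 22.1 kcal/mol above the separated molecules, in electronic energy at B3LYP-D3(BJ)/def2-SVP in the gas phase. The first single point gives a barrier of 21.7 kcal/mol above the separated molecules, in electronic energy at B3LYP-D3(BJ)/6-31G(d)//B3LYP-D3(BJ)/def2-SVP in the gas phase. Next comes a barrier of 28.0 kcal/mol above the separated molecules, in electronic energy at ωB97X-D/6-311+G(d,p)//B3LYP-D3(BJ)/def2-SVP in the gas phase. The last of the series is a barrier of 29.8 kcal/mol above the separated molecules, in electronic energy at ωB97X-D/def2-TZVP//B3LYP-D3(BJ)/def2-SVP in the gas phase.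

The two ends of the step remain, the separate molecules on the left and the ring product on the right. Between them the calculation finds a reaction energy of -28.1 kcal/mol between the separate, relaxed molecules of the two sides, in electronic energy at B3LYP-D3(BJ)/def2-SVP in the gas phase. The first single point gives a reaction energy of -27.8 kcal/mol between the separate, relaxed molecules of the two sides, in electronic energy at B3LYP-D3(BJ)/6-31G(d)//B3LYP-D3(BJ)/def2-SVP in the gas phase. Next stands a reaction energy of -27.9 kcal/mol between the separate, relaxed molecules of the two sides, in electronic energy at ωB97X-D/6-311+G(d,p)//B3LYP-D3(BJ)/def2-SVP in the gas phase. The series closes with a reaction energy of -27.2 kcal/mol between the separate, relaxed molecules of the two sides, in electronic energy at ωB97X-D/def2-TZVP//B3LYP-D3(BJ)/def2-SVP in the gas phase.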